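Start with what sits on the reacting atoms in `C/[N:9]=[N+:4](\C)[N-:8]C.c1coc([C:6]#[CH:5])n1>>C[N:9]1[N:4](C)[N:8](C)[C:6](c2ncco2)=[CH:5]1`. The step drawn here, read from left to right, is a 1,3-dipolar cycloaddition of an azimine to an alkyne. What do you see on the azimine? It is a chain of three nitrogens, N9, N4 and N8, and each of them carries one methyl group. N4, the middle atom, bears the positive formal charge, N8 at one end bears the negative one, and N9 at the other end is joined to N4 by a double bond. And the alkyne? C5 is its terminal carbon, with one hydrogen, while C6 carries an oxazole ring, attached through the ring carbon that lies between oxygen and nitrogen. Which atoms link up? Two bonds form: N9-C5 and N8-C6. The N9-N4 bond drops to a single bond, and the triple bond C5-C6 drops to a double bond. The new ring of the product runs through N9, N4, N8, C6 and C5, and you can see that its drawing carries no formal charge. Barriers are heights above the separated molecules; no structure was relaxed in a solvent model: each such model acts on the gas-phase geometries as they are; the barriers told here are electronic energies, all at B3LYP-D3(BJ)/def2-SVP. In the gas phase this step's barrier is 10.3 kcal/mol; in a conductor-like polarizable continuum model of acetonitrile it is 12.2 kcal/mol: the change of medium shifts the barrier by +1.9 kcal/mol. Across the 406 steps counted in this class, the barrier shifts by a median of +3.6 kcal/mol, in eight of ten steps by +1.4 kcal/mol to +5.9 kcal/mol; this step, itself counted, lies within that span. When a further step of the class is taken up, to get the barrier in the conductor-like model of acetonitrile, add 3.6 kcal/mol to the one in the gas phase; the margin that goes with the estimate is 2.3 kcal/mol, the farthest that the span runs from its median; the margin speaks of the shift alone and leaves open whether the continuum model is right; more than half of the median shift is margin here (2.3 kcal/mol of 3.6 kcal/mol): the direction carries to a further step, the size much less so. Worked through for this step, 10.3 kcal/mol plus 3.6 kcal/mol equals 13.9 kcal/mol, while the conductor-like model of acetonitrile gives 12.2 kcal/mol, and that leaves 1.7 kcal/mol, inside the margin; had nothing been added, 1.9 kcal/mol would lie between the two.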